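Bonds to make and break in `C[C:7](/[CH:5]=[C:1](/c1ccc(Cl)cc1)[CH:6]=[CH2:8])=[C:2]=O>>C[C:7]1=[CH:5][C:1](c2ccc(Cl)cc2)=[CH:6][CH2:8][C:2]1=O`: C2-C8 has to form, and nothing is lost outright. As drawn, from left to right, this step is a six-electron ring closure of a dienylketene to a cyclohexa-2,4-dienone.

The rest is rebooking of the drawn double bonds. C7-C5 rises to a double bond, and so does C1-C6. C2-C7 drops to a single bond, C5-C1 drops to a single bond, and C6-C8 drops to a single bond. Who sits where: C2 is the ketene carbon, double-bonded to C7 and to oxygen, and it ends as the ring carbonyl. C7 bears the methyl group, C1 bears the chlorophenyl group, and C8 is the methylene end. The product ring has six atoms, with the methyl and chlorophenyl groups hanging off it.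

Open questions for myself: how close do the two closing carbons get at the transition state, how far have the other bonds moved by then, what do the charges on the closing carbons do, and how high is the barrier?

Bond orders are Wiberg bond orders in the IAO basis and charges are IAO charges, at B3LYP-D3(BJ)/def2-SVP. Start with the closing pair. The optimised transition state has a C2-C8 distance of 2.23 Å at the transition state and a C2-C8 bond order of 0.26. Set beside that stands a C2-C8 distance of 1.52 Å at the product end of the path. C2-C8 stands at 25% of its change in bond order at the transition state.

What of the three bonds that start double and end single? The same structure carries a C2-C7 bond order of 1.43, a C5-C1 bond order of 1.50 and a C6-C8 bond order of 1.64. And the two that start single and end double? There the calculation has a C7-C5 bond order of 1.27 and a C1-C6 bond order of 1.20.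

Now the charges on the closing carbons. The reactant shows a charge of 0.43 e on C2 at the reactant end of the path and a charge of -0.28 e on C8. The saddle point shows a charge of 0.39 e on C2 at the transition state and a charge of -0.32 e on C8.

Where does that place the saddle point, and does the path pause anywhere? The path runs in one stage, and the transition state is early.

Now the climb. Barriers are counted from the minimum at the reactant end of the path; unless something else is named they are given in electronic energy, in the gas phase, at ωB97M-V/def2-TZVP//B3LYP-D3(BJ)/def2-SVP. The calculation comes to a barrier of 10.0 kcal/mol in electronic energy above the minimum at the reactant end of the path at ωB97M-V/def2-TZVP//B3LYP-D3(BJ)/def2-SVP in the gas phase.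

Where does the step end? It closes out with a reaction energy of -33.5 kcal/mol in electronic energy between the minima at the two ends of the path at ωB97M-V/def2-TZVP//B3LYP-D3(BJ)/def2-SVP in the gas phase.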